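On the left of `C/[C:9]([CH3:8])=[CH:2]/[CH:7]=[N:1]/c1ccc([N+](=O)[O-])cc1>>C[C:9](=[CH2:8])/[CH:2]=[CH:7]\[NH:1]c1ccc([N+](=O)[O-])cc1`, the imine nitrogen N1 carries a para-nitrophenyl group and is bonded to C7. C7 is joined to C2, and C2 to C9. C9 carries two methyl groups, and C8 is the carbon of the one that holds H8.

Which bonds must change? H8-N1 forms and H8-C8 breaks. C8-C9 rises to a double bond, and C2-C7 rises to a double bond. C9-C2 drops to a single bond, and C7-N1 drops to a single bond. The step drawn here, read from left to right, is a [1,5] sigmatropic shift of hydrogen from a methyl group, cis to the imine carbon and facing the lone pair of nitrogen, to the nitrogen of a 1-azadiene, giving a dienamine.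

What climb would the structures suggest? The forecaster mistook the methyl group, which is allylic, for a nonactivated one, and reasoned that this group would have to give up its hydrogen within a tight ring. An imine nitrogen should accept that hydrogen slightly better than a carbon would. The forecaster thought that the nitrophenyl group would reduce the basicity of N1 and counteract that help. It concluded that the barrier would lie a little below that of an all-carbon counterpart.

And the far side of the step? The forecaster expected the product to gain from a nitrogen lone pair spread into both the diene and the nitroaromatic ring. Trading a carbon-nitrogen double bond for a carbon-carbon double bond and a nitrogen-hydrogen bond should cost a little energy. A terminal methylene in place of a trisubstituted alkene should cost something too. The forecaster concluded that the product would lie slightly above the reactant.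

How high is the saddle point? Barriers are counted from the reactant at its lowest located minimum; unless something else is named they are given in electronic energy, in the gas phase, at ωB97M-V/def2-TZVP//B3LYP-D3(BJ)/def2-SVP. The calculation gives the step a barrier of 28.8 kcal/mol in electronic energy above the reactant at its lowest located minimum at ωB97M-V/def2-TZVP//B3LYP-D3(BJ)/def2-SVP in the gas phase. The blind forecast of 32.0 kcal/mol for the barrier in electronic energy above the reactant at its lowest located minimum at ωB97M-V/def2-TZVP//B3LYP-D3(BJ)/def2-SVP in the gas phase was 3.2 kcal/mol too high.

What happens to that climb as the kind of energy changes? With the vibrations counted, the step shows a barrier of 26.0 kcal/mol in electronic energy with zero-point energy above the reactant at its lowest located minimum at ωB97M-V/def2-TZVP//B3LYP-D3(BJ)/def2-SVP in the gas phase. Next in line stands a barrier of 25.5 kcal/mol in enthalpy above the reactant at its lowest located minimum at ωB97M-V/def2-TZVP//B3LYP-D3(BJ)/def2-SVP in the gas phase.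

The free energy of activation is the free-energy difference between the saddle point and the reactant, the quantity that transition-state theory places in the exponent of a rate constant. The harmonic treatment yields a barrier of 26.9 kcal/mol in free energy (harmonic, 1 atm) above the reactant at its lowest located minimum at ωB97M-V/def2-TZVP//B3LYP-D3(BJ)/def2-SVP in the gas phase. A separate treatment of the low modes brings a barrier of 26.6 kcal/mol in free energy (low modes after Grimme, 1 atm) above the reactant at its lowest located minimum at ωB97M-V/def2-TZVP//B3LYP-D3(BJ)/def2-SVP in the gas phase. The other standard state comes with a barrier of 26.9 kcal/mol in free energy (harmonic, 1 M) above the reactant at its lowest located minimum at ωB97M-V/def2-TZVP//B3LYP-D3(BJ)/def2-SVP in the gas phase. Its low-mode counterpart is a barrier of 26.6 kcal/mol in free energy (low modes after Grimme, 1 M) above the reactant at its lowest located minimum at ωB97M-V/def2-TZVP//B3LYP-D3(BJ)/def2-SVP in the gas phase.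

Where does the step lead? The path closes with a 1.8 kcal/mol reaction energy in electronic energy between the minima at the two ends of the path at ωB97M-V/def2-TZVP//B3LYP-D3(BJ)/def2-SVP in the gas phase. Its end points also show a 0.6 kcal/mol reaction energy in electronic energy between the minima at the two ends of the path at B3LYP-D3(BJ)/def2-SVP in the gas phase. The step further has a 1.6 kcal/mol reaction energy in electronic energy between the separate, relaxed molecules of the two sides at ωB97M-V/def2-TZVP//B3LYP-D3(BJ)/def2-SVP in the gas phase. The blind forecast of 3.0 kcal/mol for the reaction energy in electronic energy between the separate, relaxed molecules of the two sides at ωB97M-V/def2-TZVP//B3LYP-D3(BJ)/def2-SVP in the gas phase was 1.4 kcal/mol too high, which counts as a hit.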